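`F[C:8]([CH:6]=[CH2:1])=[CH2:9].[CH2:7]=[CH2:5]`

Two bonds have to be made: C1-C7 forms and C9-C5 forms. None is broken outright. The starting molecules are the fluorinated diene `F[C:8]([CH:6]=[CH2:1])=[CH2:9]` and ethene `[CH2:7]=[CH2:5]`, and the product is `F[C:8]1=[CH:6][CH2:1][CH2:7][CH2:5][CH2:9]1`.

What happens to the bonds in between? C1-C6 drops to a single bond, C8-C9 drops to a single bond, and C7-C5 drops to a single bond. C6-C8 rises to a double bond. The fluorine stays on C8 throughout and ends up on the one double bond of the product.

What shape does the crossing point have? C1, C6, C8 and C9 come from the diene, C7 and C5 from ethene. At the saddle point these reacting atoms form a ring of six.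

How were the structures obtained, and how are the energies counted? For what comes next, the level is B3LYP-D3(BJ)/def2-SVP in the gas phase and the energies are given in electronic energy, unless something else is named; a barrier is counted from the separated molecules. The saddle point and the minima on both sides were optimised there; every other level named below is a single point on those structures.

How high is the barrier, and what does each of the other levels do to it? Start with the same name stripped of its added term and set on another basis: going from B3LYP-D3(BJ)/def2-SVP to B3LYP/6-31G(d)//B3LYP-D3(BJ)/def2-SVP, in electronic energy in the gas phase, raises the barrier, counted from the separated molecules, by 5.9 kcal/mol.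

What if the added term is kept on that basis? Here going from B3LYP-D3(BJ)/def2-SVP to B3LYP-D3(BJ)/6-31G(d)//B3LYP-D3(BJ)/def2-SVP, in electronic energy in the gas phase, moves the barrier, counted from the separated molecules, by 0.7 kcal/mol, which counts as about the same.

What does the next level on that basis do? In the calculation, going from B3LYP-D3(BJ)/def2-SVP to M06-2X/6-31G(d)//B3LYP-D3(BJ)/def2-SVP, in electronic energy in the gas phase, raises the barrier, counted from the separated molecules, by 1.8 kcal/mol.

Two levels remain, both on the triple-zeta basis. For one of them, going from B3LYP-D3(BJ)/def2-SVP to PBE0-D3(BJ)/def2-TZVP//B3LYP-D3(BJ)/def2-SVP, in electronic energy in the gas phase, moves the barrier, counted from the separated molecules, by 0.3 kcal/mol, which counts as about the same. For the other, going from B3LYP-D3(BJ)/def2-SVP to ωB97M-V/def2-TZVP//B3LYP-D3(BJ)/def2-SVP, in electronic energy in the gas phase, raises the barrier, counted from the separated molecules, by 6.0 kcal/mol.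

Which barriers stand behind these shifts? In full, keeping the structures of the saddle point and of the minima on both sides as B3LYP-D3(BJ)/def2-SVP gave them, the barrier in electronic energy above the separated molecules in the gas phase is 17.0 kcal/mol at B3LYP-D3(BJ)/def2-SVP, 23.0 kcal/mol at B3LYP/6-31G(d), 16.3 kcal/mol at B3LYP-D3(BJ)/6-31G(d), 18.8 kcal/mol at M06-2X/6-31G(d), 16.7 kcal/mol at PBE0-D3(BJ)/def2-TZVP and 23.0 kcal/mol at ωB97M-V/def2-TZVP.

What does closing the ring give back? The geometry's own level yields a reaction energy of -48.9 kcal/mol in electronic energy between the separate, relaxed molecules of the two sides at B3LYP-D3(BJ)/def2-SVP in the gas phase. Next comes a reaction energy of -44.1 kcal/mol in electronic energy between the separate, relaxed molecules of the two sides at B3LYP/6-31G(d)//B3LYP-D3(BJ)/def2-SVP in the gas phase. With the added term there is a reaction energy of -49.5 kcal/mol in electronic energy between the separate, relaxed molecules of the two sides at B3LYP-D3(BJ)/6-31G(d)//B3LYP-D3(BJ)/def2-SVP in the gas phase. The fourth entry is a reaction energy of -54.2 kcal/mol in electronic energy between the separate, relaxed molecules of the two sides at M06-2X/6-31G(d)//B3LYP-D3(BJ)/def2-SVP in the gas phase. Then comes a reaction energy of -53.5 kcal/mol in electronic energy between the separate, relaxed molecules of the two sides at PBE0-D3(BJ)/def2-TZVP//B3LYP-D3(BJ)/def2-SVP in the gas phase. The series closes with a reaction energy of -48.4 kcal/mol in electronic energy between the separate, relaxed molecules of the two sides at ωB97M-V/def2-TZVP//B3LYP-D3(BJ)/def2-SVP in the gas phase.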